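I look at the groups first. The diene is `CC[C:5]1=[CH:6][CH:2]=[CH:3]C1`, a five-membered ring with an ethyl group on C5. The partner is the aldehyde `CCC[CH:7]=[O:9]`. Its C7 and O9 are joined by a double bond. The second member swaps one thing: `CO[C:5]1=[CH:6][CH:2]=[CH:3]C1` has a methoxy group on C5.

Now the whole change as drawn, for the ethyl member: `CC[C:5]1=[CH:6][CH:2]=[CH:3]C1.CCC[CH:7]=[O:9]>>CCC[C@@H:7]1[C@@H:3]2C[C@@:5](CC)([CH:6]=[CH:2]2)[O:9]1`. Two bonds form, C3-C7 and C5-O9. C7-O9, C2-C3 and C5-C6 drop to single bonds. C2-C6 rises to a double bond. The reacting atoms C3, C2, C6, C5, O9 and C7 make up a ring of six. So the varied group stands directly on an atom that gains a bond.

What should the swap do? The forecaster reasoned that the aldehyde is the electron-poor partner. It argued that anything feeding the diene should ease the reaction. It thought the ethyl group would give only a weak push. It expected the methoxy group to push strongly from its place on the diene end. The forecaster expected the methoxy member to have the lower barrier, and it also guessed a size for the gap.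

Energies are given in electronic energy at ωB97M-V/def2-TZVP//B3LYP-D3(BJ)/def2-SVP in the gas phase and a barrier is counted from the separated molecules, unless something else is named. Each member's transition state is the exo one; the endo paths are not compared here. The blind forecast that the methoxy member would have the lower barrier holds: the barrier in electronic energy above the separated molecules at ωB97M-V/def2-TZVP//B3LYP-D3(BJ)/def2-SVP in the gas phase for the ethyl member, 19.7 kcal/mol, is higher than that for the methoxy member, 16.7 kcal/mol. On the size of the gap, the blind forecast of 3.0 kcal/mol for the gap by which the methoxy member would lie below the other, both barriers taken in electronic energy above the separated molecules at ωB97M-V/def2-TZVP//B3LYP-D3(BJ)/def2-SVP in the gas phase, came out exactly right, which counts as a hit. For the swap on C5, the barrier in electronic energy above the separated molecules at ωB97M-V/def2-TZVP//B3LYP-D3(BJ)/def2-SVP in the gas phase of the methoxy member lies 3.0 kcal/mol below that of the ethyl member.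

Now I go to the transition states. Bond orders are Wiberg bond orders in the IAO basis and charges are IAO charges, at B3LYP-D3(BJ)/def2-SVP. The group stands on C5. The next bond to ask about is C5-O9. The share of its change in bond order that C5-O9 has made at the transition state of the methoxy member, 25%, is smaller than that at the transition state of the ethyl member, 33%.

I want the order of the two new bonds in each member. At the transition state of the ethyl member, C5-O9 is less advanced than C3-C7. C3-C7 is further along than C5-O9 at the transition state of the methoxy member.

I turn to the other end of the diene. The two members are about the same in the share of its change in bond order that C3-C7 has made, the charge on C3 and the charge on C7, all at the transition state. I spend no more words on that end. I place each transition state on the path. The transition state is central in both members.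

I go back to the atoms of the new carbon-oxygen bond. I take C5, then O9. The charge on C5 at the transition state of the methoxy member, 0.33 e, is more positive than that at the transition state of the ethyl member, 0.16 e. The charge on O9 at the transition state of the methoxy member, -0.55 e, is more negative than that at the transition state of the ethyl member, -0.50 e.

Now the end of the step. The reaction energy in electronic energy between the separate, relaxed molecules of the two sides at ωB97M-V/def2-TZVP//B3LYP-D3(BJ)/def2-SVP in the gas phase for the ethyl member, -13.2 kcal/mol, and that for the methoxy member, -13.3 kcal/mol, are about the same. Then I look at the second pair of barriers. The barrier in electronic energy above the separated molecules at B3LYP-D3(BJ)/def2-SVP in the gas phase for the ethyl member, 16.6 kcal/mol, is higher than that for the methoxy member, 13.1 kcal/mol.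

One question remains. Does the charge on O9 at the transition state go along with the barrier in this pair?

In this pair the lower barrier in electronic energy above the separated molecules at ωB97M-V/def2-TZVP//B3LYP-D3(BJ)/def2-SVP in the gas phase goes with the more negative charge on O9 at the transition state.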